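I begin with the groups next to the metal, and here is the step: `[CoH:3]<-1(<-[C-:1]#[O+])(<-[C-]#[O+])(<-[CH2:5]=[CH:6]1Cc1c(nc2c(c1C)cc(c(N)n2)C(=O)N)Cl)<-[P:4](C)(C)C>>[Co:3](<-[C-:1]#[O+])(<-[C-]#[O+])(<-[P:4](C)(C)C)[CH2:5][CH2:6]Cc1c(C)c2c(nc(N)c(C(N)=O)c2)nc1Cl`. In the starting complex Co3 bears trimethylphosphine and two carbon monoxide ligands. The same cobalt also carries H3 as a hydride and the side-on alkene C5-C6. C5 is the terminal carbon. C6 bears a methylene, and that methylene leads to a fused pair of six-membered aromatic rings, each with one ring nitrogen. One ring carries chlorine and a methyl group, the other an amino group and a carboxamide. I set that ring system aside and turn to the hydrogen. The alkene starts lined up with the bond from Co3 to H3. On Co3, P4 starts opposite H3, and at the end it still stands opposite H3. Now I can name the step. What happens here is a hydride shift from cobalt to the inner carbon of a bound alkene. C6-H3 forms, and Co3-H3 and Co3-C6 pass into an agostic contact. It is not drawn, but at the end H3 and C6 are still held by Co3, an agostic contact. One arrangement of the ligands was computed. No other reactive group of the molecule was tried. Structures and energies stem from a neural network potential, OrbMol v2; OrbMol v2 aims to copy ωB97M-V/def2-TZVPD, and a small network taught at that level on similar steps corrected both geometries and energies. All three points were treated with paired spins, as a singlet.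

The forecaster had the structures, the type of step, the method and a remark on the start, but no number. The forecaster judged the start a five-coordinate hydride with a full electron count that needed little reorganisation, with H3 only having to slide onto C6 through a four-centred arrangement while C5 tightened its hold on Co3. It reasoned that the spherical orbital of hydrogen carried little directional penalty, and it expected a small barrier. It judged that the withdrawing carbon monoxide ligands and the donating trimethylphosphine, which also strengthened back-donation into the alkene, would roughly cancel. It reasoned that moving the metal away from C6, the more hindered carbon, would relieve some crowding, and that the ring system lay too far off to act electronically. It expected a carbon-hydrogen contact near C6 to fill the vacant site of the four-coordinate alkyl, and it judged that the lost electron count would offset much of the gain from the new sigma bonds. It expected a fairly early saddle point, with Co3-H3 only slightly stretched and H3 still far from C6.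

I want the energies first, then the lengths. Gas-phase electronic energy is meant, measured from the first minimum. The path has a barrier of 2.1 kcal/mol. A single initial conformer underlies the barrier. For the barrier the forecast was 8.0 kcal/mol, 5.9 kcal/mol too high. I add two remarks here. One barrier of the step, forward or back, is near the method's error. Zero-point energy is left out of the electronic energies, and a hydrogen moves in this step. And the overall energy? Counted from the start, the final form is 3.4 kcal/mol lower. On end minus start the forecaster named -7.0 kcal/mol, which is 3.6 kcal/mol too low.

Now the lengths, one bond at a time. How far has the hydrogen travelled? C6-H3 is 1.67 Å at the top of the barrier and 1.20 Å in the final form. For C6-H3 at the saddle the forecast stood at 1.70 Å, 0.03 Å too long. What happens to its old bond? In the starting form Co3-H3 is 1.48 Å, at the top of the barrier 1.50 Å, in the final form 1.66 Å. The guess of 1.53 Å for Co3-H3 at the saddle proved 0.03 Å too long. Does the inner carbon let go? Co3-C6 measures 2.16 Å at the top of the barrier, against 2.25 Å in the starting form and 2.18 Å in the final form. What does the alkene do? At the top of the barrier C6-C5 is 1.40 Å; it is 1.36 Å in the starting form and 1.48 Å in the final form. And the terminal carbon? Co3-C5 moves from 2.06 Å at the top of the barrier to 1.96 Å in the final form. I finish on the ligands that only watch. Co3-P4 is 2.17 Å at the top of the barrier, against 2.19 Å in the starting form and 2.13 Å in the final form. Co3-C1 goes from 1.77 Å in the starting form to 1.80 Å at the top of the barrier and to 1.82 Å in the final form. The calculation did not choose which carbon ends on cobalt; the drawing set it.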